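`c1ccc([N-:4][N+:6]#[CH:3])cc1.c1ccc([N:9]=[C:8]=[S:1])cc1`

How high is the barrier of this step at each of several levels of theory, when the stationary points have been optimised at a single level?

In the first molecule a phenyl group sits on N4, which carries the negative formal charge. N4 is bonded to N6, which carries the positive formal charge, and N6 is triply bonded to C3, a carbon bearing one hydrogen. In the second molecule a phenyl group sits on N9, and C8 is doubly bonded to both N9 and S1. The reaction as drawn is `c1ccc([N-:4][N+:6]#[CH:3])cc1.c1ccc([N:9]=[C:8]=[S:1])cc1>>c1ccc(-[n:4]2[n:6][cH:3][s:1]/[c:8]2=[N:9]\c2ccccc2)cc1`. The step drawn here, read from left to right, is a 1,3-dipolar cycloaddition of a nitrile imine to an isothiocyanate. Two bonds form, C3-S1 and N4-C8, while S1-C8 drops to a single bond and C3-N6 drops to a double bond. The product as drawn holds a five-membered ring with a phenyl group on one ring nitrogen and, outside the ring, a nitrogen carrying the second phenyl group.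

The saddle point and the minima on both sides were optimised at B3LYP-D3(BJ)/def2-SVP in the gas phase, and each other level here is a single point on those structures. At the saddle point, five of the six labelled atoms form a ring, and C8-N9, a bond that is drawn double on both sides but changes in its computed order, lies outside it. How high is the barrier at the level of the optimisation? What do the other levels give, and how far do their numbers differ from it?

Unless something else is named, an energy here is an electronic energy at B3LYP-D3(BJ)/def2-SVP in the gas phase, and a barrier is counted from the separated molecules. The calculation gives a barrier of 7.5 kcal/mol at B3LYP-D3(BJ)/def2-SVP in the gas phase, in electronic energy, above the separated molecules. Taking the basis sets one after another, the first single point yields a barrier of 6.5 kcal/mol at B3LYP-D3(BJ)/6-31G(d)//B3LYP-D3(BJ)/def2-SVP in the gas phase, in electronic energy, above the separated molecules. The next basis set brings a barrier of 9.9 kcal/mol at B3LYP-D3(BJ)/def2-TZVP//B3LYP-D3(BJ)/def2-SVP in the gas phase, in electronic energy, above the separated molecules. With that basis set and another functional, the last single point returns a barrier of 13.9 kcal/mol at M06-2X/def2-TZVP//B3LYP-D3(BJ)/def2-SVP in the gas phase, in electronic energy, above the separated molecules.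

What separates the two ends of the step? For the two sides of the reaction, the optimisation level has a reaction energy of -53.7 kcal/mol at B3LYP-D3(BJ)/def2-SVP in the gas phase, in electronic energy, between the separate, relaxed molecules of the two sides. The first single point on those structures yields a reaction energy of -55.2 kcal/mol at B3LYP-D3(BJ)/6-31G(d)//B3LYP-D3(BJ)/def2-SVP in the gas phase, in electronic energy, between the separate, relaxed molecules of the two sides. The next one brings a reaction energy of -49.8 kcal/mol at B3LYP-D3(BJ)/def2-TZVP//B3LYP-D3(BJ)/def2-SVP in the gas phase, in electronic energy, between the separate, relaxed molecules of the two sides. The last one returns a reaction energy of -55.8 kcal/mol at M06-2X/def2-TZVP//B3LYP-D3(BJ)/def2-SVP in the gas phase, in electronic energy, between the separate, relaxed molecules of the two sides.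

How far do the barriers stand from the value at the level of the optimisation? With B3LYP-D3(BJ)/def2-SVP as the reference, B3LYP-D3(BJ)/def2-TZVP//B3LYP-D3(BJ)/def2-SVP gives a barrier, counted from the separated molecules, that is 2.4 kcal/mol higher, in electronic energy in the gas phase. For the last level of the series, with B3LYP-D3(BJ)/def2-SVP as the reference, M06-2X/def2-TZVP//B3LYP-D3(BJ)/def2-SVP gives a barrier, counted from the separated molecules, that is 6.4 kcal/mol higher, in electronic energy in the gas phase.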